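`C1N[C@H:9]1[C:8]#[N:2]`

A cyano group sits on C9, a ring carbon that also bears one hydrogen. The reaction as drawn is `C1N[C@H:9]1[C:8]#[N:2]>>C1N[C@H:9]1[N+:2]#[C-:8]`. A class here gathers steps in which the same bonds change; in this step a carbon-nitrogen bond forms and a carbon-carbon bond breaks; its fellow members are steps that start from one molecule, from two public data sets, recomputed here. Membership goes by the changing bonds and by which of them share an atom, not by what else the molecule bears; the largest member has 10 non-hydrogen atoms.

What is the starting molecule? It is an aziridine: a three-membered ring of two carbons and one nitrogen. The ring nitrogen carries a hydrogen, the second ring carbon is a methylene group, and the cyano group is the one substituent on the ring.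

Which atoms react, and what do they bear? C9 has four neighbours: the ring nitrogen, the ring methylene carbon, its hydrogen and C8. C8 and N2 are the two atoms of the cyano group, joined by a triple bond. C8 has C9 as its one further neighbour, and N2 has none.

Which bonds change? One bond of C9 is exchanged for another: the C8-C9 bond breaks, and the N2-C9 bond forms.

What is new in the product? C9 now bears an isocyano group through the new N2-C9 bond. N2 carries a formal positive charge, and C8, now the terminal atom, carries a formal negative charge.

Gas phase, electronic energies, barriers from the minimum at the reactant end of the path; the geometries come from B3LYP-D3(BJ)/def2-SVP.

This step's barrier is 59.7 kcal/mol at M06-2X/def2-TZVP and 58.7 kcal/mol at ωB97M-V/def2-TZVP: it moves by -1.0 kcal/mol. The 297 steps of its class computed alike show -0.6 kcal/mol in the median for that change, eight of ten between -1.4 kcal/mol and +2.3 kcal/mol: this step lies inside that span. Here the allowance outweighs the class's median move, -0.6 kcal/mol; the barrier at ωB97M-V/def2-TZVP of a next step computed alike is estimated by its barrier at M06-2X/def2-TZVP with the class's median added, give or take 2.9 kcal/mol: the sum lay that near in eight of ten or more of the steps counted. With nothing added this step's barriers at M06-2X/def2-TZVP and at ωB97M-V/def2-TZVP lie 1.0 kcal/mol apart; with the median added the sum reads 59.1 kcal/mol and misses by 0.4 kcal/mol: within the allowance. This step belongs to the 297 steps counted.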